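The forecaster saw the two drawn structures, the list of bonds that change, and the method to be used. It saw no energy, no distance and no bond order from the calculation. The step is `N[C:3](=O)/[C:6](=[CH:1]/O)[NH2:9]>>N[C:3](=O)[CH:1](O)[C-:6]=[NH2+:9]`.

What do the structures say by themselves? In the reactant the amide carbon C3 is bonded to C6, the carbon that carries the amino nitrogen N9. C6 is joined by a double bond to C1, which carries the hydroxyl group. In the product the amide carbon stands on C1. C3-C1 forms and C3-C6 breaks. C6 is drawn with a negative formal charge and N9 with a positive one. The reacting atoms C1, C3 and C6 make up a ring of three atoms at the transition state.

How would such a shift look at its highest point? The forecaster pictured a bridged arrangement in which the amide carbon would be partly bonded to both neighbouring carbons at once. The forecaster judged the product to be a carbene-like species that should lie high above the conjugated starting material. From that it reasoned that the transition state would look like the product and so would be late.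

Which distances would go with that picture? The forecaster expected the new bond to be a slightly stretched single bond at the saddle point. It thought that the old bond would be clearly stretched by then.

How high would the barrier be? The forecaster reasoned that the energy cost of reaching the product should be paid largely at the saddle point. It expected the cost of the small bridged ring to come on top of that.

Now the geometry from the calculation. The old bond starts with C3-C6 at 1.49 Å at the reactant end of the path. The saddle point shows C3-C1 at 1.85 Å and C3-C6 at 1.90 Å at the transition state. The new bond ends with C3-C1 at 1.55 Å at the product end of the path.

How far along are the two bonds? For what comes next, the bond orders are of Wiberg's kind, in the IAO basis and the charges are IAO charges, at B3LYP-D3(BJ)/def2-SVP. The calculation gives a C3-C1 bond order of 0.48 at the transition state and a C3-C6 bond order of 0.44. By the same measure, the two forming and breaking bonds have made 55% of their change in bond order on average.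

What does the climb cost? On the convention: barriers are counted from the minimum at the reactant end of the path; unless something else is named they are given in electronic energy, in the gas phase, at ωB97M-V/def2-TZVP//B3LYP-D3(BJ)/def2-SVP. The calculation gives a barrier of 59.0 kcal/mol in electronic energy above the minimum at the reactant end of the path at ωB97M-V/def2-TZVP//B3LYP-D3(BJ)/def2-SVP in the gas phase. For the step from end to end it gives a reaction energy of 34.7 kcal/mol in electronic energy between the minima at the two ends of the path at ωB97M-V/def2-TZVP//B3LYP-D3(BJ)/def2-SVP in the gas phase.

The verdicts come item by item. On the place of the saddle point along the path: the blind forecast that the transition state would be late does not hold: the saddle point is central. On the new bond: the blind forecast of 1.70 Å for C3-C1 at the transition state came out 0.15 Å too short, which counts as a hit. On the old bond: the forecast of 2.05 Å for C3-C6 came out 0.15 Å too long, which counts as a hit. On the height: the blind forecast of 55.0 kcal/mol for the barrier in electronic energy above the minimum at the reactant end of the path at ωB97M-V/def2-TZVP//B3LYP-D3(BJ)/def2-SVP in the gas phase came out 4.0 kcal/mol too low.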